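`Cl[C:4]1=[CH:3][CH:6]=[CH:7]C1.C[CH:8]=[O:2]>>C[C@H:8]1[C@@H:7]2C[C@@:4](Cl)([CH:3]=[CH:6]2)[O:2]1`

`C[C:4]1=[CH:3][CH:6]=[CH:7]C1.C[CH:8]=[O:2]>>C[C@@:4]12C[C@@H:7]([CH:6]=[CH:3]1)[C@@H:8](C)[O:2]2`

One class holds both reactions shown: taken from left to right as drawn, either one is a hetero-Diels-Alder reaction of a diene with a heterodienophile.

The chloro member carries a chlorine atom on C4 where the methyl member carries a methyl group; that is the one change between them. On the left-hand side of each reaction stand two molecules, the substituted cyclopentadiene and acetaldehyde. On the right-hand side stands one bridged bicyclic molecule: a six-membered ring of C4, C3, C6, C7, C8 and O2, spanned by the methylene carbon between C4 and C7. Two bonds form, C7-C8 and C4-O2. No bond breaks outright: C8-O2, C3-C4 and C7-C6 each drop to a single bond, and C6-C3 rises to a double bond. The changed group sits directly on an atom whose bonds change, C4, on both sides: on the left-hand side C4 is a doubly bonded ring carbon, and on the right-hand side it is a bridgehead carbon bonded to O2.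

Two reaction energies within 1.0 kcal/mol of each other are too close to call; otherwise the more negative one is named as the lower; in the solvent model no structure is relaxed again: reactants and products stand as optimised in the gas phase; the four reaction energies are electronic energies, computed at B3LYP-D3(BJ)/def2-SVP; either member's reaction energy is a difference between the separate, relaxed molecules of the two sides: right-hand side less left-hand side.

The chloro member has a reaction energy of -9.0 kcal/mol in the gas phase, the methyl member one of -10.1 kcal/mol: a difference of 1.1 kcal/mol, and the methyl member lies lower.

For the reaction energy in a conductor-like polarizable continuum model of acetonitrile the calculation returns -7.0 kcal/mol for the chloro member and -7.4 kcal/mol for the methyl member: too close to call, the difference being 0.4 kcal/mol.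

Subtracting the chloro member's reaction energy from the methyl member's gives the energy of a formal exchange: the methyl member's reaction forwards, the chloro member's backwards.

The shifts from the gas phase to the conductor-like model of acetonitrile are +2.0 kcal/mol (the chloro member) and +2.7 kcal/mol (the methyl member); the difference reads -1.1 kcal/mol in the gas phase and -0.4 kcal/mol in the conductor-like model of acetonitrile and so changes by 0.7 kcal/mol.

In this class, where 479 pairs of 470 reactions are counted, the median shift of a reaction energy is 2.1 kcal/mol in size, the median change of a difference 0.6 kcal/mol; eight in ten differences change by 1.3 kcal/mol or less; a lower member can be named in the gas phase in 337 pairs: in the conductor-like model of acetonitrile the same member is lower in 318, the other in 1, and the call is too close in 18; this pair is part of that count.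

Given a further pair from this class, carry the difference in the gas phase over unchanged; eight times out of ten the difference in the conductor-like model of acetonitrile lies within 1.3 kcal/mol of that; the ranking is kept in 318 of 337 ranked pairs; the 0.6 kcal/mol of a difference compares with 2.1 kcal/mol for a reaction energy on its own: at least double; whether the continuum model is right in itself, these counts do not say.

This pair: a change of 0.7 kcal/mol in the difference, within the 1.3 kcal/mol that covers eight pairs in ten; the methyl member lies lower in the gas phase, while in the conductor-like model of acetonitrile no lower member can be named.

How often such an estimate holds was counted on some computed cases of the class; for further cases it may hold less often.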